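In `c1ccc([C:3]#[N+:8][CH2-:9])cc1.N#CC[C:5]#[CH:4]>>N#CC[C:5]1=[CH:4][CH2:9][N:8]=[C:3]1c1ccccc1`, the bonds to be made are C3-C5 and C9-C4. As drawn, from left to right, this step is a 1,3-dipolar cycloaddition of a nitrile ylide to an alkyne. The ylide carries a phenyl ring on C3, which is triple-bonded to N8; N8 bears the formal positive charge, and C9, a methylene end on N8, bears the formal negative charge. The alkyne is terminal: C4 carries the hydrogen, and C5 carries a methylene group with a cyano group on it. C3-C5 joins the phenyl-bearing carbon of the ylide to the substituted alkyne carbon, and C9-C4 joins the methylene end to the alkyne carbon with the hydrogen. The product is drawn neutral, with a five-membered ring running through C3, C5, C4, C9 and N8. The ylide's carbon-nitrogen triple bond is drawn double in that product, and C5-C4 drops to a double bond. A solvent model enters by single points alone, on the geometries optimised in the gas phase; one level serves throughout, B3LYP-D3(BJ)/def2-SVP, and the energies are electronic; as its zero a barrier has the separated molecules. The barrier of this step is 2.1 kcal/mol in the gas phase, 5.2 kcal/mol in a conductor-like polarizable continuum model of acetonitrile: a change of +3.1 kcal/mol. Among the steps counted for the class, 305 in all, the barrier shifts by a median of +1.8 kcal/mol, in eight of ten steps by +1.1 kcal/mol to +2.6 kcal/mol; this step belongs to those counted and lies above that span. If a further step of this class is in question, the class's rule gives that step's barrier in the conductor-like model of acetonitrile as the one in the gas phase plus 1.8 kcal/mol; the margin on that is 0.8 kcal/mol, the span's greatest distance from the median; no error of a continuum model is in that margin, only the spread of the shift. Worked through for this step, 2.1 kcal/mol plus 1.8 kcal/mol equals 3.9 kcal/mol; the calculation in the conductor-like model of acetonitrile gives 5.2 kcal/mol; the gap, 1.3 kcal/mol, lies outside the margin; the barrier in the gas phase, left as it is, lies 3.1 kcal/mol from the value computed in the conductor-like model of acetonitrile.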